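What could the forecaster see, and what not? It had the drawn structures, the bonds that change, the level and the medium. It had no energy, no length and no bond order. The reactant `C[C@@:6]1(c2ccncc2)[CH2:9][C:8](=O)[O:7]1` is a four-membered ring made of C6, C9, C8 and O7. C6 carries a methyl group and a pyridyl ring, C9 is a methylene carbon, and C8 bears the carbonyl oxygen. The products are the alkene `[CH2:9]=[C:6](C)c1ccncc1` and `O=[C:8]=[O:7]`. In the drawn structures C9-C8 breaks and C6-O7 breaks, while C9-C6 rises to a double bond and O7-C8 rises to a double bond.

From this the forecaster reasoned that the groups on C6 should decide which ring bond stretches further. It thought that C6 could carry positive charge as the carbon-oxygen bond lengthens, and that the pyridyl ring would help with this. The forecaster argued that O7 could take up the matching negative charge. It therefore expected C6-O7 to be stretched a good way at the saddle point, and it expected C9-C8 to be stretched too but to a smaller distance. On the look of the saddle point the forecaster reasoned that the energy released would pull it toward the reactant side, but it thought that building both new pi bonds would keep the geometry midway. The guessed barrier was expected to benefit from the charge-bearing ability of C6.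

What has to be known to begin with? The lengths of the two ring bonds in the starting lactone. The optimised reactant has a C6-O7 distance of 1.48 Å at the reactant end of the path and a C9-C8 distance of 1.52 Å. How long is the carbon-oxygen bond at the top of the path? The saddle point shows a C6-O7 distance of 2.21 Å at the transition state. On this distance, the forecast of 2.20 Å for C6-O7 is 0.01 Å shorter than the calculated value and counts as a hit. And the carbon-carbon bond? There the structure has a C9-C8 distance of 1.74 Å. The forecast of 1.95 Å for C9-C8 is 0.21 Å longer than the calculated value.

Lengths alone do not say how much bonding is left, and for that a definition is needed: by bond order is meant the Wiberg bond order in the IAO basis, by charge the IAO charge, at B3LYP-D3(BJ)/def2-SVP. In the calculation, C6-O7 has covered 82% of the way to its product bond order at the transition state, and C9-C8 has covered 35% of the way to its product bond order. What does that give for the pair? The computed answer is that the two breaking bonds have made 58% of their change in bond order on average. As to where the saddle point lies along the path, the blind forecast that the transition state would be central holds: this is a central transition state.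

How high is the climb? A convention comes before any energy: barriers are counted from the minimum at the reactant end of the path; unless something else is named they are given in electronic energy, in the gas phase, at ωB97M-V/def2-TZVP//B3LYP-D3(BJ)/def2-SVP. The fragmentation of the ring has a barrier of 39.5 kcal/mol in electronic energy above the minimum at the reactant end of the path at ωB97M-V/def2-TZVP//B3LYP-D3(BJ)/def2-SVP in the gas phase. For the height, the blind forecast of 32.0 kcal/mol for the barrier in electronic energy above the minimum at the reactant end of the path at ωB97M-V/def2-TZVP//B3LYP-D3(BJ)/def2-SVP in the gas phase lies 7.5 kcal/mol under the calculated value.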